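How does the isopropyl radical add to this substrate: `c1c(OC)ccc2c1OC([C:6]([C@H]2C(C)C)=[CH2:8])=O.C[CH:2]C>>c1c(OC)ccc2c1OC(=O)[C:6]([CH2:8][CH:2](C)C)[C@H]2C(C)C`?

The bond to make is C8-C2, between the methylene carbon C8 of the substrate and the radical carbon C2 of the isopropyl radical. As drawn, no bond breaks, and C8-C6 falls to a single bond. In kind, the step is an addition of a carbon radical to the methylene carbon of an alkene that bears a carbonyl group.

Now look at the neighbours of the reacting atoms. C8 carries two hydrogens and is joined to C6 by the double bond. C6 is a ring atom, bonded to the carbonyl carbon of the ring ester and to the ring carbon that bears an isopropyl group. C2 carries two methyl groups and one hydrogen. In the product as drawn, the unpaired electron stands on C6, next to that carbonyl carbon.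

Two questions about geometry come next. How close are C8 and C2 in the transition structure, and how long is the C8-C6 bond there? The transition state has C8-C2 at 2.38 Å in the transition state and a C8-C6 distance of 1.35 Å in the transition structure. For comparison, the reactant side shows a C8-C6 separation of 1.33 Å at the reactant end of the path. The product side shows C8-C6 of length 1.49 Å at the product end of the path and a C8-C2 distance of 1.55 Å at the path's product end.

Then come the energies, and for these, gas-phase electronic energy is meant, counted from the partners' complex. The coordinates and energies were taken from OrbMol v2 (a neural network potential). How high is the barrier? The computation returns a 2.5 kcal/mol barrier for this step. And where does the step finish? It has a -30.7 kcal/mol reaction energy between the two end minima. One conformer and arrangement of the partners was followed, and a lower one is not ruled out. The potential was fitted to ωB97M-V in def2-TZVPD.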